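A: Here is the step as drawn: `COC(=O)CC[C:6](CCC(=O)OC)=[O+:2][O-:3]>>COC(=O)CC[C:6]1(CCC(=O)OC)[O:2][O:3]1`. C6 carries two identical chains, each made of two methylene groups and ending in a methyl ester group, and its third neighbour is O2.

B: And the two oxygens?

A: O2 is double-bonded to C6 and bears the formal positive charge. O3, at the end of the chain, bears the formal negative charge.

B: Which bonds have to change?

A: C6-O3 forms, and C6-O2 drops to a single bond. The right-hand side carries no formal charges and holds a three-membered ring of one carbon and two oxygens.

A: As drawn, from left to right, this step is a closure of a carbonyl oxide to a dioxirane.

B: Where was the geometry found?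

A: The saddle point and the minima on both sides were optimised at B3LYP-D3(BJ)/def2-SVP. Every other level here is a single point on those geometries.

B: Then two questions are open. How high is the saddle point above the reactant? And how far does that number differ from level to level?

A: Energies are given in electronic energy at B3LYP-D3(BJ)/def2-SVP in the gas phase, unless something else is named, and a barrier is counted from the reactant at its lowest located minimum. Three other levels come next, one at a time, and the shifts come before the barriers. In electronic energy in the gas phase, the change from B3LYP-D3(BJ)/def2-SVP to M06-2X/6-311+G(d,p)//B3LYP-D3(BJ)/def2-SVP moves the barrier, counted from the reactant at its lowest located minimum, by 1.0 kcal/mol, which counts as about the same.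

B: The next level keeps that basis set and takes another functional. What is its shift?

A: In electronic energy in the gas phase, the change from B3LYP-D3(BJ)/def2-SVP to ωB97X-D/6-311+G(d,p)//B3LYP-D3(BJ)/def2-SVP moves the barrier, counted from the reactant at its lowest located minimum, by 0.3 kcal/mol, which counts as about the same.

B: Now keep that functional and change the basis set.

A: In electronic energy in the gas phase, the change from B3LYP-D3(BJ)/def2-SVP to ωB97X-D/def2-TZVP//B3LYP-D3(BJ)/def2-SVP moves the barrier, counted from the reactant at its lowest located minimum, by 0.5 kcal/mol, which counts as about the same.

B: Those were shifts. How high is the barrier itself at each level?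

A: On the geometries optimised at B3LYP-D3(BJ)/def2-SVP, the saddle point's and those of the minima on both sides, the barrier in electronic energy above the reactant at its lowest located minimum in the gas phase comes to 22.7 kcal/mol at B3LYP-D3(BJ)/def2-SVP, 21.7 kcal/mol at M06-2X/6-311+G(d,p), 22.4 kcal/mol at ωB97X-D/6-311+G(d,p) and 22.2 kcal/mol at ωB97X-D/def2-TZVP.

B: What about the energy of the whole step, from the open form to the ring? Begin at the level of the geometry.

A: There the calculation finds a reaction energy of -17.8 kcal/mol in electronic energy between the separate, relaxed molecules of the two sides at B3LYP-D3(BJ)/def2-SVP in the gas phase.

B: And at the other three, in the same order?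

A: The first of them brings a reaction energy of -23.9 kcal/mol in electronic energy between the separate, relaxed molecules of the two sides at M06-2X/6-311+G(d,p)//B3LYP-D3(BJ)/def2-SVP in the gas phase. The second brings a reaction energy of -19.6 kcal/mol in electronic energy between the separate, relaxed molecules of the two sides at ωB97X-D/6-311+G(d,p)//B3LYP-D3(BJ)/def2-SVP in the gas phase. The third comes to a reaction energy of -20.8 kcal/mol in electronic energy between the separate, relaxed molecules of the two sides at ωB97X-D/def2-TZVP//B3LYP-D3(BJ)/def2-SVP in the gas phase.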